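Let us begin with what is on the board: `C(=O)(N[CH2:3][c:5]1ccc(cc1)F)c1cc2c(ccc(OC)c2)s1.C1([N:4]([O:7])C(=O)c2c1cccc2)=O>>c1(F)cc[c:5](cc1)[CH:3]NC(c1cc2cc(ccc2s1)OC)=O.c1c2C(=O)[N:4]([OH:7])C(=O)c2ccc1`. On the left we have the substrate, an amide whose nitrogen is bonded to C3. That carbon bears H3 and is also bonded to C5 of the fluorophenyl ring. On the far side of the amide carbonyl stands a fused ring system with a sulfur atom and a methoxy group. Next to it is the phthalimide oxyl, with O7 bonded to N4. On the right, the former H3 is bonded to O7. Reading the two sides against each other, C3-H3 breaks and H3-O7 forms.

This is a hydrogen atom transfer to the phthalimide N-oxyl radical.

The forecaster had the drawings, the bonds that change, the method and what was asked, but no number. Let us retrace its thinking. The forecaster reasoned that C3 would be activated twice. It expected the forming radical to spread into the fluorophenyl ring through C5. It expected some extra help from the amide nitrogen lone pair, tempered by the acyl group. It thought the oxygen-hydrogen bond being made and the carbon-hydrogen bond being broken should be of similar strength. The forecaster reasoned that the electrophilic oxyl should gain some polar stabilisation at the transition state, and that this would help to lower the barrier. The forecaster argued that the delocalised spin and the stabilised oxyl should keep an intrinsic barrier in place. It expected some binding between the partners to be lost at the near-linear geometry of the transfer. The forecaster concluded that these effects would give one definite barrier. For the geometry, the forecaster pictured a balanced transition state. It expected the breaking C3-H3 bond to stand longer than the forming H3-O7 bond because carbon-hydrogen bonds should be naturally longer than oxygen-hydrogen bonds.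

Now we turn to the calculation. Counting starts at the partners' complex, with gas-phase electronic energy. OrbMol v2 (a neural network potential) gave both energies and geometries. The potential was fitted to ωB97M-V with def2-TZVPD. Electronic energies were corrected by a small network taught on similar steps at the potential's target DFT level.

How high is the climb? On the board goes a barrier that comes to 22.9 kcal/mol. The blind guess of 12.0 kcal/mol for the barrier ended up 10.9 kcal/mol too low. Beside it we note a reaction energy of 5.5 kcal/mol, between the path's two minima, where the products lie together as one complex. At this level, and between these minima, the step lies further uphill than the forecaster's guess of similar bond strengths would suggest. One conformer and arrangement of the partners was followed, and a lower one is not ruled out.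

Now for the geometry, and we take the frame around H3 before the hydrogen itself. On the carbon side, the three pictures give C3-C5 at 1.51 Å at the reactant end of the path, a C3-C5 distance of 1.50 Å in the transition structure and a C3-C5 distance of 1.42 Å at the path's product end. On the oxyl side, they give N4-O7 of length 1.25 Å at the path's reactant end, an N4-O7 distance of 1.32 Å at the saddle point and an N4-O7 distance of 1.36 Å at the product end of the path.

What about the hydrogen? The reactant has C3-H3 of length 1.09 Å at the reactant end, and the saddle point has a C3-H3 length of 1.31 Å at the transition state. The guess of 1.29 Å for C3-H3 came out 0.02 Å too short. Over on the oxygen, the product has an H3-O7 distance of 0.97 Å at the product end, and the saddle point has H3-O7 measuring 1.23 Å in the transition structure. On that bond, the forecast of 1.22 Å for H3-O7 was 0.01 Å too short. The electronic energies hold no zero-point energy, and a hydrogen moves in this step.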